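In `C[CH2:1][OH:4]`, C1 carries a methyl group, the hydrogen H1, a second hydrogen and the oxygen O4, and O4 carries the hydrogen H4. In `COC(=O)CC[C:3](C)=[O:5]`, C3 carries a methyl group and a chain of two methylene groups that ends in the ester group, and O5 is doubly bonded to C3. As drawn, these two molecules become `C[CH:1]=[O:4]` and `COC(=O)CC[C@@H:3](C)[OH:5]`. H1 moves from C1 to C3, and H4 moves from O4 to O5. H1-C1 and O4-H4 break, while H1-C3 and H4-O5 form. C1-O4 rises to a double bond, and C3-O5 drops to a single bond.

As drawn, from left to right, this step is an uncatalysed transfer of two hydrogens from an alcohol to a carbonyl group.

The forecaster reasoned that C1 would take on cation-like character as H1 left. It reasoned that one methyl group and O4 would stabilise that character poorly, in the mistaken belief that the lone pair of O4 would be tied up as H4 was pulled away; in fact, losing H4 as a proton makes O4 a better donor. It argued that a transfer with no catalyst would be costly, and that the carbonyl group would have to pyramidalise with no solvent support.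

The forecaster expected the motion of H4 between the two oxygens to be the easy one and the motion of H1 to be the hard one. It reasoned that H4 would start moving first and would polarise the carbonyl group, so that C3 would become a better acceptor for H1. The forecaster concluded that O4-H4 would change before H1-C3. It expected the transition state to lie roughly midway between the two ends. It also expected one transition state on a path with two distinguishable stages, the motion of the proton and then that of the hydride.

Now to the calculation. Energies are given in electronic energy at B3LYP-D3(BJ)/def2-SVP in the gas phase and a barrier is counted from the complex of the two partners, unless something else is named. By bond order is meant the Wiberg bond order in the IAO basis, by charge the IAO charge.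

Where does the transition state lie? The transition state is reached at 45% of the stretch of the path in which the bonds change. Around H1 and H4, once 45% of the stretch of the path in which the bonds change lies behind, the electronic energy at B3LYP-D3(BJ)/def2-SVP in the gas phase has come to 33.3 kcal/mol above the complex of the two partners; H1-C3 measures 1.35 Å (bond order 0.45), H4-O5 measures 1.18 Å (0.45), H1-C1 measures 1.33 Å (0.47), O4-H4 measures 1.20 Å (0.42). At the transition state, H1-C3, H4-O5, H1-C1 and O4-H4 are about equally far along. For its position between the two ends, the blind forecast that the transition state would be central holds: at the transition state the four forming and breaking bonds stand, on average, at 50% of their change in bond order; under 40% counts as early and over 60% as late, so it is central; the per cent of the stretch measures something else, the place on the way.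

How high is the climb to this point? The calculation arrives at a barrier of 37.3 kcal/mol at ωB97M-V/def2-TZVP//B3LYP-D3(BJ)/def2-SVP in the gas phase, in electronic energy, above the complex of the two partners. Beside it stands a barrier of 33.3 kcal/mol at B3LYP-D3(BJ)/def2-SVP in the gas phase, in electronic energy, above the complex of the two partners. The blind forecast of 38.0 kcal/mol for the barrier in electronic energy above the complex of the two partners at B3LYP-D3(BJ)/def2-SVP in the gas phase lies 4.7 kcal/mol over the calculated value.

Do the four bonds change together or one after the other? The blind forecast that O4-H4 would change before H1-C3 along the path stays open: the calculation does not settle it.

How many stages does the path have? The forecast that the path would run in two stages does not hold: the path runs in one stage.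

For H1 and H4 again, once 99% of the stretch of the path in which the bonds change lies behind, the electronic energy at B3LYP-D3(BJ)/def2-SVP in the gas phase has come to 15.5 kcal/mol above the complex of the two partners; H1-C3 measures 1.10 Å (bond order 0.86), H4-O5 measures 0.98 Å (0.78), H1-C1 measures 1.83 Å (0.06), O4-H4 measures 1.71 Å (0.09). At 99% of that stretch the path is not yet at its end: the energy there lies 11.8 kcal/mol above the minimum at the product end of the path. The calculation gives a reaction energy of 3.7 kcal/mol at B3LYP-D3(BJ)/def2-SVP in the gas phase, in electronic energy, between the minima at the two ends of the path.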